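A: Start with the drawing, `CC[C:1](=[CH2:4])/[CH:8]=[CH:5]\[CH3:6]>>CC/[C:1]([CH3:4])=[CH:8]/[CH:5]=[CH2:6]`. C1 carries an ethyl group and the methylene end C4. C1 is joined to C8, C8 to C5, and C5 bears the methyl carbon C6, from which H6 departs.

B: Which bonds must change, read off the two sides?

A: H6-C6 breaks and H6-C4 forms. C1-C4 drops to a single bond and C8-C1 rises to a double bond. C5-C8 drops to a single bond and C6-C5 rises to a double bond. The reactant is `C=C(/C=C\C)CC`, the product `C=C/C=C(\C)CC`.

B: What would one say about the climb from the structures alone?

A: The forecaster pictured a hydrogen shift across the diene, with H6 bridging the two ends of the five-carbon chain. It reasoned that one bond to hydrogen would be stretched while the new one would be only partly made. The forecaster thought the ethyl group would matter little, and it expected a barrier slightly under that of the unsubstituted parent.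

B: And the energy balance of the two sides?

A: The forecaster reasoned that the count of alkyl groups on alkene carbons would stay unchanged. It expected a gain from the trisubstituted alkene and from losing the cis arrangement of the methyl group, and it thought the terminal vinyl group would offset part of that gain. A mildly exothermic step was expected.

B: Then fix the convention for the energies.

A: Here it is: what follows is electronic energy at ωB97M-V/def2-TZVP on geometries from B3LYP-D3(BJ)/def2-SVP in the gas phase wherever nothing else is named, with each barrier counted from the reactant at its lowest located minimum. For the saddle point the calculation finds a barrier in electronic energy above the reactant at its lowest located minimum at ωB97M-V/def2-TZVP//B3LYP-D3(BJ)/def2-SVP in the gas phase that comes to 35.9 kcal/mol.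

B: How does that sit with the estimate?

A: On the height of the climb, the blind forecast of 35.0 kcal/mol for the barrier in electronic energy above the reactant at its lowest located minimum at ωB97M-V/def2-TZVP//B3LYP-D3(BJ)/def2-SVP in the gas phase lies 0.9 kcal/mol under the calculated value and counts as a hit.

B: And the product side?

A: Between `C=C(/C=C\C)CC` and `C=C/C=C(\C)CC` there is a reaction energy in electronic energy between the separate, relaxed molecules of the two sides at ωB97M-V/def2-TZVP//B3LYP-D3(BJ)/def2-SVP in the gas phase that comes to -3.8 kcal/mol. The blind forecast of -2.5 kcal/mol for the reaction energy in electronic energy between the separate, relaxed molecules of the two sides at ωB97M-V/def2-TZVP//B3LYP-D3(BJ)/def2-SVP in the gas phase lies 1.3 kcal/mol over the calculated value and counts as a hit.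

B: The same saddle point can be quoted at other levels. What do they give?

A: Side by side: keeping the structures of the saddle point and of the minima on both sides as B3LYP-D3(BJ)/def2-SVP gave them, the barrier in electronic energy above the reactant at its lowest located minimum in the gas phase is 32.6 kcal/mol at B3LYP-D3(BJ)/def2-SVP, 35.5 kcal/mol at M06-2X/6-311+G(d,p), 30.9 kcal/mol at PBE0-D3(BJ)/def2-SVP, 34.4 kcal/mol at ωB97X-D/def2-SVP and 35.9 kcal/mol at ωB97M-V/def2-TZVP.

B: Give me the shifts against the level of the geometry.

A: One by one, then. Set against B3LYP-D3(BJ)/def2-SVP, M06-2X/6-311+G(d,p)//B3LYP-D3(BJ)/def2-SVP raises the barrier, counted from the reactant at its lowest located minimum, by 3.0 kcal/mol, both in electronic energy in the gas phase. Set against B3LYP-D3(BJ)/def2-SVP, PBE0-D3(BJ)/def2-SVP//B3LYP-D3(BJ)/def2-SVP lowers the barrier, counted from the reactant at its lowest located minimum, by 1.7 kcal/mol, both in electronic energy in the gas phase. Set against B3LYP-D3(BJ)/def2-SVP, ωB97X-D/def2-SVP//B3LYP-D3(BJ)/def2-SVP raises the barrier, counted from the reactant at its lowest located minimum, by 1.9 kcal/mol, both in electronic energy in the gas phase.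

B: What about a surrounding medium?

A: For acetonitrile, going from the gas phase to the SMD (solvation model based on density) continuum model of acetonitrile at B3LYP-D3(BJ)/def2-SVP, in electronic energy, moves the barrier, counted from the reactant at its lowest located minimum, by 0.1 kcal/mol, which counts as about the same. For toluene, going from the gas phase to the SMD (solvation model based on density) continuum model of toluene at B3LYP-D3(BJ)/def2-SVP, in electronic energy, moves the barrier, counted from the reactant at its lowest located minimum, by 0.1 kcal/mol, which counts as about the same.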